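Which bonds differ between the two sides of `CC(C)(c1ccoc1)[C:2]#[CH:3].C[BH:7]C>>CC(C)(c1ccoc1)[C:2](=[CH2:3])[B:7](C)C`, and which groups sit at the atoms that carry them? The left side holds two molecules. In the terminal alkyne `[CH:3]#[C:2]C(C)(C)c1ccoc1`, C3 is the end carbon and carries one hydrogen of its own, while C2 is attached to a quaternary carbon. That quaternary carbon is the centre of a dimethyl(furyl)methyl group. The five-membered ring of this group is a furan, joined through a ring carbon that has no bond to the oxygen. The second molecule is dimethylborane, `C[BH:7]C`, in which B7 carries two methyl groups and H7 and has no formal charge. As drawn, from left to right, this step is a hydroboration of an alkyne by a free monomeric borane, boron and hydrogen adding to one side over four centres. The right side holds one molecule, the vinylborane `[CH2:3]=[C:2]([B:7](C)C)C(C)(C)c1ccoc1`. Two bonds are new there, C2-B7 and C3-H7, and one is gone, B7-H7. C2-C3 is drawn as a triple bond on the left and as a double bond on the right. The drawing places the boron on the substituted carbon of the alkyne and the transferred hydrogen on the terminal carbon. C2 now bears the boron beside the quaternary carbon. With two hydrogens on C3, the drawn double bond has no cis and trans forms.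

A single level serves throughout, B3LYP-D3(BJ)/def2-SVP in the gas phase, for geometries and harmonic frequencies too; both reaction energies are taken between the separate, relaxed molecules of the two sides, the reactant side's energy being taken off the product side's; the class is one in which two molecules become one. This step's reaction energy: -50.8 kcal/mol in electronic energy, -46.1 kcal/mol with zero-point energy; the correction is +4.7 kcal/mol. Every vibration keeps some energy even at absolute zero, its zero-point energy; two molecules end as one, so free motion has turned into further vibrations, and the product side holds more zero-point energy. Over all 22,029 computed steps in which two molecules become one, whatever their class, none larger than 28 non-hydrogen atoms, the median of the corrections is +4.5 kcal/mol and four in five fall between +3.4 kcal/mol and +5.6 kcal/mol; without a class to go by, the estimate is the electronic reaction energy plus 4.5 kcal/mol, give or take 1.1 kcal/mol. That margin comes from the classes counted, most of them cycloadditions, and holds less often outside them. Among 104 counted steps of this class the median correction is +4.4 kcal/mol; +3.8 kcal/mol to +4.6 kcal/mol holds four in five; the step told here stands over that range. With the class known, add 4.4 kcal/mol to a further step's electronic reaction energy to get the one with zero-point energy, with a margin of 0.6 kcal/mol, that range's farthest reach from its median; a margin here is on the correction alone, not on the reaction energy's own accuracy. Worked on this step, the rule by the count of molecules gives -46.3 kcal/mol; computed: -46.1 kcal/mol; 0.2 kcal/mol apart, inside the count's margin of 1.1 kcal/mol. By the class's rule the estimate is -50.8 kcal/mol plus 4.4 kcal/mol, or -46.4 kcal/mol: a gap of 0.3 kcal/mol to the computed -46.1 kcal/mol, inside that rule's margin of 0.6 kcal/mol; here the coarser rule comes nearer; since the class's margin is the longer side of the class's range, a step beyond the end nearer the median can still lie inside that margin.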